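`FC(F)(F)c1ccc([C:5]2=[CH:4][C@H:3]3CC[C@@H:7]2[C:1]3=[O:2])cc1`

The ring bearing the trifluoromethyl group sits on C5 of `[O:2]=[C:1]1[C@H:7]2CC[C@@H:3]1[CH:4]=[C:5]2c1ccc(C(F)(F)F)cc1`, an alkene carbon doubly bonded to C4. C5 is also bonded to the bridgehead C7, and C4 to the bridgehead C3. The carbonyl carbon C1, with its oxygen O2, spans these two bridgeheads as a one-carbon bridge, and two methylene groups form the other saturated link between them. C3 and C7 each carry a hydrogen. The step takes C1 and O2 out of the skeleton as carbon monoxide. C3-C1 breaks and C7-C1 breaks. C3-C4 rises to a double bond, C5-C7 rises to a double bond, and C4-C5 drops to a single bond. C1-O2 rises to the triple bond of `[C-]#[O+]`. What remains is `FC(F)(F)c1ccc([C:5]2=[CH:7]CC[CH:3]=[CH:4]2)cc1`, a six-membered ring with a conjugated diene and with the aryl ring still on C5.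

From these structures one would expect a single concerted event, with one transition state and no intermediate. The forecaster reasoned that a very stable small molecule and a new conjugated diene should make the step strongly exothermic. A product side that low should give an early transition state, and the barrier should be low as well. The aryl group should decide which bond goes first. The forecaster argued that lengthening C3-C1 would build electron density at C3, and that this density would reach the aryl ring at the end of an allyl unit running through C4 to C5. Lengthening C7-C1 would instead put the aryl group at the central position of its allyl unit, where it should stabilise much less. So C3-C1 should stretch ahead of C7-C1.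

The path from the reactant end to the product end now takes up each of these matters. Throughout, energies are given in electronic energy at B3LYP-D3(BJ)/def2-SVP in the gas phase, unless something else is named, and a barrier is counted from the minimum at the reactant end of the path. Bond orders are Wiberg bond orders in the IAO basis and charges are IAO charges. The blind forecast that the path would run in one stage holds: the path has a single stage.

Do the two bonds to C1 change one after the other? C3-C1 reaches half of its change at 42% of the stretch of the path in which the bonds change. In the same stretch, C7-C1 reaches half of its change at 46% of that stretch. On the sequence, the blind forecast that C3-C1 would change before C7-C1 along the path stays open: the calculation does not settle it.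

The next place to look is the top of the climb. Where does the transition state lie, and what remains of the bonds to C1 there? At 49% of the stretch of the path in which the bonds change the electronic energy at B3LYP-D3(BJ)/def2-SVP in the gas phase is 34.6 kcal/mol above the minimum at the reactant end of the path, with C3-C1 at 2.15 Å (bond order 0.36), C7-C1 at 2.06 Å (0.42). The transition state lies at 49% of the stretch of the path in which the bonds change. The blind forecast that the transition state would be early does not hold: judged by how far the bond changes have come, the transition state is central.

The climb comes out as a 34.6 kcal/mol barrier in electronic energy above the minimum at the reactant end of the path at B3LYP-D3(BJ)/def2-SVP in the gas phase. Beside it stands a 37.8 kcal/mol barrier in electronic energy above the minimum at the reactant end of the path at ωB97M-V/def2-TZVP//B3LYP-D3(BJ)/def2-SVP in the gas phase. Turning to that height, the blind forecast of 17.0 kcal/mol for the barrier in electronic energy above the minimum at the reactant end of the path at B3LYP-D3(BJ)/def2-SVP in the gas phase was 17.6 kcal/mol too low.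

Beyond the saddle point, the thing to watch is what is left of the two bonds to C1 as carbon monoxide departs. At 98% of the stretch of the path in which the bonds change the electronic energy at B3LYP-D3(BJ)/def2-SVP in the gas phase is 19.7 kcal/mol above the minimum at the reactant end of the path, with C3-C1 at 2.67 Å (bond order 0.05), C7-C1 at 2.60 Å (0.06).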